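Here is today's case on the board: `COC[C@@H:7]1[CH:4]=[C:6](OC)[C:3]1=O>>COC/[CH:7]=[CH:4]/[C:6](OC)=[C:3]=O`.

At first sight the forecaster pictured one concerted reorganisation of the breaking sigma bond and the two pi systems. The step drawn here, read from left to right, is an electrocyclic ring opening of a cyclobutenone to a vinylketene.

Now read the structures with me. The ring on the left has four carbon atoms. C3 carries the ketone oxygen, C6 carries a methoxy group, C7 carries a methoxymethyl group and one hydrogen, and C4 and C6 share the ring double bond. What has happened on the right? The ring is open. C3-C7 breaks, C3-C6 rises to a double bond, C4-C7 rises to a double bond and C6-C4 drops to a single bond, so C3 ends up as the central carbon of the ketene, with the methoxy group on its neighbour C6.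

Imagine that you have only these structures in front of you. How would the substituents act on the climb? The forecaster reasoned that the methoxy group on C6 would act as a donor. It argued that this group should feed electron density into the developing double bond. That donation should take the barrier somewhat below that of an unsubstituted cyclobutenone, and the forecaster judged the methoxymethyl group on C7 to matter little for the energy.

And the geometry? The breaking bond was expected to stretch well beyond a normal single bond and stay short of complete rupture. The forecaster concluded that the transition state would be central, with the rotation of the termini partway done.

Now turn to the calculation, and begin with the bond that goes. The optimised structures show a C3-C7 distance of 1.56 Å at the reactant end of the path and then a C3-C7 distance of 2.21 Å at the transition state. The forecast of 2.10 Å for C3-C7 was 0.11 Å too short, which counts as a hit.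

How far have the bonds come at that point? Charges are IAO charges and bond orders are Wiberg bond orders in the IAO basis, at B3LYP-D3(BJ)/def2-SVP. The transition state carries a C3-C7 bond order of 0.38 at the transition state, and C3-C7 has made 62% of its change in bond order. Beside it stand a C3-C6 bond order of 1.29, a C4-C7 bond order of 1.37 and a C6-C4 bond order of 1.35. As for where this structure lies on the path, the blind forecast that the transition state would be central does not hold: the transition state is late.

What about the two atoms of the breaking bond? For the carbonyl end, compare a charge of 0.35 e on C3 at the reactant end of the path with a charge of 0.31 e on C3 at the transition state. For the other end, compare a charge of -0.15 e on C7 at the reactant end of the path with a charge of -0.21 e on C7 at the transition state.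

How high is the climb, then? Barriers are counted from the minimum at the reactant end of the path; unless something else is named they are given in free energy (low modes after Grimme, 1 atm), in the gas phase, at M06-2X/def2-TZVP//B3LYP-D3(BJ)/def2-SVP. The path runs in one stage. Compare the two ends of the path to begin with: the calculation sets down a reaction energy of 8.3 kcal/mol in free energy (low modes after Grimme, 1 atm) between the minima at the two ends of the path at M06-2X/def2-TZVP//B3LYP-D3(BJ)/def2-SVP in the gas phase. For the climb itself, you get a barrier in free energy (low modes after Grimme, 1 atm) above the minimum at the reactant end of the path at M06-2X/def2-TZVP//B3LYP-D3(BJ)/def2-SVP in the gas phase that comes to 29.2 kcal/mol. The blind forecast of 26.0 kcal/mol for the barrier in free energy (low modes after Grimme, 1 atm) above the minimum at the reactant end of the path at M06-2X/def2-TZVP//B3LYP-D3(BJ)/def2-SVP in the gas phase was 3.2 kcal/mol too low.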